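Which bonds have to be made and broken in `CO[B:4](OC)[CH2:7]/[CH:1]=[CH:6]/Cl.C=C[CH:9]=[O:2]>>C=C[C@H:9]([C@H:6](Cl)[CH:1]=[CH2:7])[O:2][B:4](OC)OC`? C6-C9 forms, B4-O2 forms and C7-B4 breaks: two bonds form and one breaks.

Which atoms carry these labels in the reactants? In `CO[B:4](OC)[CH2:7]/[CH:1]=[CH:6]/Cl` B4 holds two methoxy groups and the methylene carbon C7. C7 is bonded to C1, C1 is double-bonded to C6, and C6 carries the chlorine. In `C=C[CH:9]=[O:2]` C9 is the carbonyl carbon, double-bonded to O2 and carrying a vinyl group.

Which carbon of the chain joins the carbonyl carbon? C6-C9 forms at the carbon that carries the chlorine, two bonds along the chain from C7, the carbon that held boron.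

What becomes of the double bonds? C1-C7 rises to a double bond, and C6-C1 drops to a single bond. O2-C9 drops to a single bond as well. The chain of the boron reactant therefore ends in a vinyl group made of C1 and C7.

What does the product look like? In `C=C[C@H:9]([C@H:6](Cl)[CH:1]=[CH2:7])[O:2][B:4](OC)OC` C9 holds O2, a hydrogen and its original vinyl group, and C6 holds the chlorine, a hydrogen and the new vinyl group. Both carbons are stereocentres as drawn. B4 is bonded to three oxygen atoms: O2 and the oxygens of the two methoxy groups.

How many steps does this take? All six bond changes belong to one step with one saddle point. At that saddle point the reacting atoms form a ring of six atoms, a chair, which runs from B4 to O2, on to C9, C6, C1 and C7, and back to B4.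

How high is the barrier of this step?

Energies are electronic, at B3LYP-D3(BJ)/def2-SVP; the barrier is counted from the complex of the two partners; each number in a solvent rests on single points at the gas-phase geometries and is set against the gas phase; 0.5 kcal/mol or less counts as about the same.

Through the chair saddle point, the calculation gives a barrier of 12.0 kcal/mol in the gas phase.

In acetonitrile the conductor-like model raises the barrier by 0.1 kcal/mol and SMD leaves it unchanged to the tenth of a kcal/mol: both count as about the same as in the gas phase.

In toluene the conductor-like model raises the barrier by 0.1 kcal/mol and SMD raises it by 0.3 kcal/mol: both count as about the same as in the gas phase.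

Between the two solvents in the conductor-like model the barrier differs by 0.0 kcal/mol, which counts as about the same.

By charge is meant the IAO charge.

The labelled atoms are B4, O2, C1, C6, C7 and C9 as drawn, and at them C6-C9 and B4-O2 form, C7-B4 breaks, C1-C7 rises to a double bond, and C6-C1 and O2-C9 each drop to a single bond.

The labelled atoms bear 0.22 e less charge, whatever its sign, at the transition state than at the reactant end of the path.

Of every 100 steps computed alike whose labelled atoms bear over 0.10 e less charge, signs aside, at the transition state, acetonitrile in the conductor-like model lowers the barrier in 31, leaves it about the same in 35 and raises it in 34: this step is one of the 35 with about the same barrier; in SMD acetonitrile leaves this step's barrier about the same.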